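Which bonds have to be made and which broken in `C/[N+:3]([CH2-:4])=[CH:7]/C#N.CC(=O)[C:5]#[CH:9]>>CC(=O)[C:5]1=[CH:9][C@H:7](C#N)[N:3](C)[CH2:4]1`? Read the labels with me. Two bonds form, C7-C9 and C4-C5, and none breaks outright: C9-C5 drops from a triple to a double bond.

What do you have on the left of the arrow? The nitrogen-containing reactant is a chain of three atoms, C4, N3 and C7. C4 is a methylene end with a formal negative charge. N3 bears a methyl group and a formal positive charge, and it is joined to C4 by a single bond and to C7 by a double bond. C7 carries one hydrogen and the cyano group. So C4 and C7 are the two ends of the chain, with N3 between them.

And the other reactant? It is a ketone with four carbons. Its triple bond joins C5 and C9. C5 bears the acetyl group, and C9 is the terminal carbon with its one hydrogen.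

How do the two pieces of carbon skeleton meet? End to end. The methylene carbon C4 bonds to C5, the carbon with the acetyl group, and the cyano-bearing C7 bonds to the terminal carbon C9.

What comes out? Walk round the product with me: C5, C9, C7, N3, C4 and back to C5. That is a five-membered ring with one nitrogen in it. The ring holds one double bond, between C5 and C9, and the acetyl group stays on C5. C7 is now a stereocentre with its cyano group and its hydrogen. N3 is a neutral ring nitrogen with three single bonds, one of them to the methyl group. C4 is a ring methylene between N3 and C5. The drawn product carries no formal charges.

How high is the saddle point between these structures?

Each number in a solvent rests on single points at the gas-phase geometries, in electronic energy at B3LYP-D3(BJ)/def2-SVP, and is set against the gas phase; the barrier is counted from the complex of the two partners; up to 0.5 kcal/mol counts as about the same. For this step the calculation finds a barrier of 4.9 kcal/mol in the gas phase. The conductor-like model lowers the barrier by 1.3 kcal/mol in acetonitrile and lowers it by 0.7 kcal/mol in toluene. SMD lowers the barrier by 1.2 kcal/mol in acetonitrile and lowers it by 0.5 kcal/mol in toluene: the second counts as about the same as in the gas phase. For each solvent the two continuum models, the conductor-like one and SMD, give barriers within 0.5 kcal/mol of each other. By charge is meant the IAO charge. The labelled atoms are N3, the methylene carbon C4 and the cyano-bearing C7 of the one reactant and the two triple-bonded carbons C5 and C9 of the other; at them C7-C9 and C4-C5 form and C9-C5 drops to a double bond. Signs aside, the labelled atoms bear 0.13 e less charge at the transition state than at the reactant end of the path. In every 100 steps computed alike whose labelled atoms bear over 0.10 e less charge, signs aside, at the transition state, acetonitrile in the conductor-like model lowers the barrier in 31, raises it in 33 and leaves it about the same in 36: this step belongs to the 31 with the lower barrier; in SMD acetonitrile lowers this step's barrier.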